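Notes to self on `Clc1ccc([C@H:8]([O:6][CH:1]=[CH2:3])[CH:5]=[CH2:9])cc1>>Clc1ccc(/[CH:8]=[CH:5]/[CH2:9][CH2:3][CH:1]=[O:6])cc1`. Start with what sits where in `Clc1ccc([C@H:8]([O:6][CH:1]=[CH2:3])[CH:5]=[CH2:9])cc1`. O6 joins a vinyl group, C1 and C3, to the carbon C8. C8 also carries the para-chlorophenyl ring and a second vinyl group, C5 and C9. That makes a chain of six atoms running C3, C1, O6, C8, C5, C9.

Reading across to `Clc1ccc(/[CH:8]=[CH:5]/[CH2:9][CH2:3][CH:1]=[O:6])cc1`: C3-C9 forms and O6-C8 breaks. C1-O6 rises to a double bond, giving the aldehyde, and C8-C5 rises to a double bond next to the ring. C3-C1 drops to a single bond, and C5-C9 drops to a single bond. At the transition state the reacting atoms form a ring of six atoms, chair.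

Now the expectation from the structures alone. The forecaster reasoned that the aryl group on C8 would steady the positive character growing there as the bond to oxygen stretches. It reasoned that the ring would also conjugate with the developing double bond, and that this should bring the barrier below that of an unsubstituted parent. The chlorine was expected to take back a bit of this help, with the conjugation expected to outweigh it. The forecaster thought the chair would lead to the trans alkene at no extra cost. For the reaction energy, the forecaster argued that trading the ether and alkene bonds for a new carbon-carbon single bond and a carbonyl should favour the product. It expected the new alkene next to the ring to add some further gain.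

Convention for the energies below: the level is ωB97M-V/def2-TZVP//B3LYP-D3(BJ)/def2-SVP in the gas phase and the energies are given in electronic energy, unless something else is named; a barrier is counted from the reactant at its lowest located minimum. For this saddle point the calculation gives a barrier in electronic energy above the reactant at its lowest located minimum at ωB97M-V/def2-TZVP//B3LYP-D3(BJ)/def2-SVP in the gas phase that comes to 30.3 kcal/mol. On the height of the step, the blind forecast of 25.0 kcal/mol for the barrier in electronic energy above the reactant at its lowest located minimum at ωB97M-V/def2-TZVP//B3LYP-D3(BJ)/def2-SVP in the gas phase was 5.3 kcal/mol too low. The two sides are separated by a -19.7 kcal/mol reaction energy in electronic energy between the separate, relaxed molecules of the two sides at ωB97M-V/def2-TZVP//B3LYP-D3(BJ)/def2-SVP in the gas phase. The blind forecast of -20.0 kcal/mol for the reaction energy in electronic energy between the separate, relaxed molecules of the two sides at ωB97M-V/def2-TZVP//B3LYP-D3(BJ)/def2-SVP in the gas phase was 0.3 kcal/mol too low, which counts as a hit.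

Which starting point is meant? Counting from the other one, I get a barrier in electronic energy above the minimum at the reactant end of the path at ωB97M-V/def2-TZVP//B3LYP-D3(BJ)/def2-SVP in the gas phase that comes to 28.8 kcal/mol.

Next, other levels on the same geometries: keeping the structures of the saddle point and of the minima on both sides as B3LYP-D3(BJ)/def2-SVP gave them, the barrier in electronic energy above the reactant at its lowest located minimum in the gas phase is 23.9 kcal/mol at B3LYP-D3(BJ)/def2-SVP, 31.5 kcal/mol at M06-2X/6-31G(d), 31.8 kcal/mol at ωB97X-D/def2-SVP, 29.9 kcal/mol at ωB97X-D/def2-TZVP and 30.3 kcal/mol at ωB97M-V/def2-TZVP. Written as shifts against the geometry's own level, going from B3LYP-D3(BJ)/def2-SVP to M06-2X/6-31G(d)//B3LYP-D3(BJ)/def2-SVP, in electronic energy in the gas phase, raises the barrier, counted from the reactant at its lowest located minimum, by 7.6 kcal/mol. Likewise, going from B3LYP-D3(BJ)/def2-SVP to ωB97X-D/def2-SVP//B3LYP-D3(BJ)/def2-SVP, in electronic energy in the gas phase, raises the barrier, counted from the reactant at its lowest located minimum, by 8.0 kcal/mol. With the other basis, going from B3LYP-D3(BJ)/def2-SVP to ωB97X-D/def2-TZVP//B3LYP-D3(BJ)/def2-SVP, in electronic energy in the gas phase, raises the barrier, counted from the reactant at its lowest located minimum, by 6.0 kcal/mol.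

The media come at the end. For toluene, going from the gas phase to a conductor-like polarizable continuum model of toluene at B3LYP-D3(BJ)/def2-SVP, in electronic energy, moves the barrier, counted from the reactant at its lowest located minimum, by 0.8 kcal/mol, which counts as about the same, while going from the gas phase to the SMD (solvation model based on density) continuum model of toluene at B3LYP-D3(BJ)/def2-SVP, in electronic energy, lowers the barrier, counted from the reactant at its lowest located minimum, by 1.4 kcal/mol. For acetonitrile, going from the gas phase to a conductor-like polarizable continuum model of acetonitrile at B3LYP-D3(BJ)/def2-SVP, in electronic energy, lowers the barrier, counted from the reactant at its lowest located minimum, by 1.6 kcal/mol, and going from the gas phase to the SMD (solvation model based on density) continuum model of acetonitrile at B3LYP-D3(BJ)/def2-SVP, in electronic energy, lowers the barrier, counted from the reactant at its lowest located minimum, by 1.9 kcal/mol.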